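Both reactants, `CO[C:6]1=[C:2](C)[C:8](=[O:9])[C:4](=[O:5])[N:7]1C` and `COc1ccc([C:6]2=[C:2](C)[C:8](=O)[C:4](=[O:5])[N:7]2C)cc1`, are five-membered rings with the atoms N7, C4, C8, C2 and C6 joined in that order. C4 and C8 each bear a carbonyl oxygen, O5 being the one on C4, and N7 and C2 each bear a methyl group. The one change stands on C6: a methoxy group in one member, a 4-methoxyphenyl group in the other. In the methoxy member an oxygen is bonded directly to C6; in the other member a ring carbon is, with the methoxy group at the para position of that ring. Across the reaction N7-C4 and C4-C8 break, and C4 leaves with O5 as carbon monoxide, `[C-]#[O+]`. The ring opens to `C/[N:7]=[C:6](\OC)[C:2](C)=[C:8]=[O:9]` in the methoxy member and to `C/[N:7]=[C:6](/[C:2](C)=[C:8]=O)c1ccc(OC)cc1` in the other. C6 itself forms and breaks no bond. N7-C6 rises to a double bond, C2-C6 drops to a single bond, C8-C2 rises to a double bond, and C4-O5 rises to a triple bond. The varied group thus sits on an atom whose two ring bonds change order, next to N7, which loses a bond.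

From the structures the forecaster reasoned that the transition state would drain electron density from C6 toward C8. It expected a group on C6 that can push electron density in to stabilize that transition state. The forecaster judged the methoxy group a direct, strong donor and the 4-methoxyphenyl group a weaker one acting through its ring. The forecaster assumed that effects on the reactant side would roughly cancel. The forecaster expected the methoxy member to have the lower barrier, and it guessed a definite size for the gap.

Barriers are counted from the reactant at its lowest located minimum; unless something else is named they are given in electronic energy, in the gas phase, at ωB97M-V/def2-TZVP//B3LYP-D3(BJ)/def2-SVP. The blind forecast that the methoxy member would have the lower barrier holds: the barrier in electronic energy above the reactant at its lowest located minimum at ωB97M-V/def2-TZVP//B3LYP-D3(BJ)/def2-SVP in the gas phase for the methoxy member, 46.5 kcal/mol, is lower than that for the 4-methoxyphenyl member, 48.3 kcal/mol. As to the size of the gap, the blind forecast of 3.0 kcal/mol for the gap by which the methoxy member would lie below the other, both barriers taken in electronic energy above the reactant at its lowest located minimum at ωB97M-V/def2-TZVP//B3LYP-D3(BJ)/def2-SVP in the gas phase, came out 1.2 kcal/mol too large, which counts as a hit. In the calculation, the barrier in electronic energy above the reactant at its lowest located minimum at ωB97M-V/def2-TZVP//B3LYP-D3(BJ)/def2-SVP in the gas phase of the 4-methoxyphenyl member lies 1.8 kcal/mol above that of the methoxy member. Computed at the level of the geometries, the barrier in electronic energy above the reactant at its lowest located minimum at B3LYP-D3(BJ)/def2-SVP in the gas phase for the 4-methoxyphenyl member, 51.3 kcal/mol, is higher than that for the methoxy member, 49.2 kcal/mol.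

Now the transition states of the two members. By bond order is meant the Wiberg bond order in the IAO basis, by charge the IAO charge, at B3LYP-D3(BJ)/def2-SVP. In the optimised structures, the transition state is late in both members. The two bonds that break, N7-C4 and C4-C8, are the ones to ask about, along with their carbon atoms C4 and C8. The two members are about the same in the share of its change in bond order that N7-C4 has made, the share of its change in bond order that C4-C8 has made, the charge on C4 and the charge on C8, all at the transition state. The step ends at the separate products. The methoxy member comes to a reaction energy of 32.0 kcal/mol in electronic energy between the separate, relaxed molecules of the two sides at ωB97M-V/def2-TZVP//B3LYP-D3(BJ)/def2-SVP in the gas phase for the methoxy member. The 4-methoxyphenyl member comes to a reaction energy of 33.0 kcal/mol in electronic energy between the separate, relaxed molecules of the two sides at ωB97M-V/def2-TZVP//B3LYP-D3(BJ)/def2-SVP in the gas phase for the 4-methoxyphenyl member.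

N7 is bonded to C6, the carrier of the varied group. The charge on N7 at the transition state of the 4-methoxyphenyl member, -0.24 e, is more positive than that at the transition state of the methoxy member, -0.30 e. Does the charge on N7 at the transition state go along with the barrier here?

In this pair the lower barrier in electronic energy above the reactant at its lowest located minimum at ωB97M-V/def2-TZVP//B3LYP-D3(BJ)/def2-SVP in the gas phase goes with the more negative charge on N7 at the transition state.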